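`c1c(CCCC)cc2[nH:6][c:1]([NH:2][C:4]([c:5]3ccco3)=[O:7])nc2c1`

The part that moves is the bond C4-N2, which joins the carbonyl carbon C4, carrying the furan ring through C5, to the nitrogen N2, carrying H2 and the fused bicyclic ring through C1. The molecule is `c1c(CCCC)cc2[nH:6][c:1]([NH:2][C:4]([c:5]3ccco3)=[O:7])nc2c1`, with a butyl chain on its benzene ring and the ring hydrogen H6 on the nitrogen beside C1. No bond forms or breaks: this is a turn around the carbon-nitrogen bond in an N-aryl amide. The side of O7 is held by C1 before the turn and by H2 after the turn. Both energies and geometries were obtained with OrbMol v2, which is a neural network potential.

The forecaster began with C1 on the side of O7 and judged this start a deep minimum, as the ring hydrogen H6 could reach O7 and the flat arrangement kept the heteroaryl group in conjugation with N2. Turning the bond, the forecaster reasoned, would break both the amide resonance and that hydrogen bond. The resonance looked weaker than in a simple alkyl amide, since the lone pair on N2 was also drawn into the amidine-like carbon C1 and the furan ring donated into the carbonyl, but the hydrogen bond lost before the saddle added a further share to the barrier. For the end, with H2 on the side of O7 and the bicyclic ring pushed toward the furan, the forecaster counted the ordinary cost of that amide form, the lost hydrogen bond and some crowding, offset in part if the furan oxygen turned to accept H6 weakly or the rings twisted. At the saddle the forecaster saw the nitrogen lone pair cut off from the carbonyl and N2 starting to pyramidalise, which pointed to a C4-N2 bond stretched toward a single bond.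

How high does the turn climb? Gas-phase electronic energy is meant, measured from the first minimum. The calculation gives a saddle point 16.8 kcal/mol above the start. The path started from a single initial conformer. For the barrier the guess came to 18.0 kcal/mol, 1.2 kcal/mol too high. Where does the turn finish? The end lies 8.3 kcal/mol above the start. That leaves 8.5 kcal/mol for the reverse step. On end minus start the forecaster said 8.0 kcal/mol, which is 0.3 kcal/mol too low. Only one of the two paths over the top was followed.

What happens at the axis? Before the turn C4-N2 is 1.37 Å, at the saddle point 1.45 Å, after the turn 1.38 Å. The guess of 1.44 Å for the axis at the transition state lay 0.01 Å too short. What does N2 do at the top? At the transition state the sum of the three bond angles at N2 comes to about 340°; it is 360° before the turn and 359° after the turn. At the saddle point both groups on N2 lean toward O7, one on each face of the carbonyl plane. How do the groups swing? Before the turn the dihedral angle O7-C4-N2-H2 is about 175°, at the transition state 66°, after the turn about 10°. The dihedral angle O7-C4-N2-C1 runs from about 0° through -62° in the transition structure to about -160°. What becomes of the contact between H6 and O7? At the transition state the distance H6···O7 stands at 3.1 Å; it is 2.1 Å before the turn and 4.1 Å after the turn. Which other bonds respond? C4-C5 turns as well on the way. C4-C5 moves from 1.48 Å through 1.46 Å in the transition structure to 1.48 Å. Before the turn C4-O7 is 1.22 Å, at the saddle point 1.20 Å, after the turn 1.21 Å. The potential imitates ωB97M-V in def2-TZVPD.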